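Student: Here is the reaction, `COCc1cn[c:9]([O:5]/[CH:3]=[N:1]/C)nc1>>COCc1cn[c:9]([N:1](C)[CH:3]=[O:5])nc1`: how high is its barrier, and what does its transition state look like?

Tutor: Let us begin with what the forecaster could see, and what it could not. It saw the two structures, the bonds that change and the question; it saw no computed energy, no length and no bond order. You can look at the same drawing. C9 is a ring carbon of a pyrimidine, with a ring nitrogen on each side. In the reactant it carries O5. O5 is joined to C3, C3 is double-bonded to N1, and N1 bears a methyl group. In the product C9 carries N1, N1 keeps its methyl group and its link to C3, and C3 is double-bonded to O5. So C9-N1 forms and C9-O5 breaks, while O5-C3 rises to a double bond and C3-N1 drops to a single bond. The step drawn here, read from left to right, is a Chapman rearrangement.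

What might one make of this from the drawing alone? The forecaster reasoned that the ring nitrogens beside C9 would make that carbon willing to accept a nucleophile. It reasoned that they would take up negative charge at the transition state and ease the barrier. Against this, the forecaster argued that the attack would have to pass through one tight cyclic arrangement of N1, C3, O5 and C9. It expected that arrangement to cost energy. From these two pulls the forecaster inferred a figure for the barrier. At the transition state it expected both partial bonds to C9 to be long and fairly balanced, with C9-N1 slightly longer than C9-O5. It expected the product to lie clearly lower in energy than the reactant. The forecaster reasoned that this should pull the structure only a little toward the reactant side. The forecaster concluded that the transition state should be central.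

Now let us put numbers on it, beginning with the height of the climb. One convention comes ahead of any energy: unless something else is named, barriers are counted from the reactant at its lowest located minimum and given in electronic energy, in the gas phase, at PBE0-D3(BJ)/def2-TZVP//B3LYP-D3(BJ)/def2-SVP. One set of structures, the saddle point and the minima on both sides as optimised at B3LYP-D3(BJ)/def2-SVP, gives a barrier in electronic energy above the reactant at its lowest located minimum in the gas phase of 34.2 kcal/mol at B3LYP-D3(BJ)/def2-SVP, 34.8 kcal/mol at B3LYP-D3(BJ)/6-31G(d), 37.3 kcal/mol at M06-2X/6-311+G(d,p), 34.6 kcal/mol at ωB97X-D/def2-SVP and 32.5 kcal/mol at PBE0-D3(BJ)/def2-TZVP. The blind forecast of 31.0 kcal/mol for the barrier in electronic energy above the reactant at its lowest located minimum at PBE0-D3(BJ)/def2-TZVP//B3LYP-D3(BJ)/def2-SVP in the gas phase proved 1.5 kcal/mol too low, which counts as a hit.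

And where does the path end? The step closes with a -26.0 kcal/mol reaction energy in electronic energy between the reactant and the product, each at its lowest located minimum at PBE0-D3(BJ)/def2-TZVP//B3LYP-D3(BJ)/def2-SVP in the gas phase.

Next comes the geometry around C9, starting on the oxygen side. The path opens with C9-O5 measuring 1.37 Å at the reactant end of the path. The saddle point has C9-O5 measuring 1.65 Å at the transition state. The forecast of 1.85 Å for C9-O5 proved 0.20 Å too long.

Now the nitrogen side of the same carbon. The optimised saddle point shows C9-N1 measuring 1.79 Å. The forecast of 1.95 Å for C9-N1 proved 0.16 Å too long. The path finishes with C9-N1 measuring 1.40 Å at the product end of the path.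

What happens to the electrons on the atoms involved? The charges are IAO charges and the bond orders are of Wiberg's kind, in the IAO basis, at B3LYP-D3(BJ)/def2-SVP. For the oxygen, the calculation has -0.31 e on O5 at the reactant end of the path and -0.37 e on O5 at the transition state. For the nitrogen, it has -0.32 e on N1 at the reactant end of the path and -0.20 e on N1 at the transition state. The ring carbon comes with 0.43 e on C9 at the reactant end of the path and 0.45 e on C9 at the transition state.

Last, let us look at the bonds themselves at the top of the climb. The two bonds to the ring carbon stand at a bond order of 0.51 for C9-N1 and a bond order of 0.59 for C9-O5. The two bonds to C3 stand at a bond order of 1.29 for O5-C3 and a bond order of 1.61 for C3-N1.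

How far have the forming and breaking bonds come? C9-N1 has covered 47% of the way to its product bond order, and C9-O5 has covered 39% of the way to its product bond order. The two forming and breaking bonds have made 43% of their change in bond order on average. The blind forecast that the transition state would be central holds: the saddle point is central.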